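`C[C:8](C)=[S+:1][O-:3].c1ccc([C:2]#[CH:6])nc1>>C[C:8]1(C)[S:1][O:3][C:2](c2ccccn2)=[CH:6]1`

`C[C:8](C)=[S+:1][O-:3].C[C:2]#[CH:6]>>C[C:8]1(C)[S:1][O:3][C:2](C)=[CH:6]1`

One class holds both reactions shown: taken from left to right as drawn, either one is a 1,3-dipolar cycloaddition of a sulfine (a thiocarbonyl oxide) to an alkyne.

The sulfine on the left-hand side is the same molecule in the 2-pyridyl member and in the methyl member, and the same atoms take part in both: C8, S1 and O3 of the sulfine, C2 and C6 of the alkyne. In the sulfine, C8 is doubly bonded to S1, and S1 carries O3, with a formal positive charge on S1 and a formal negative charge on O3. The other molecule on the left-hand side is a terminal alkyne, with the triple bond C6-C2 and a hydrogen on C6. The right-hand side of each reaction is one molecule, with a five-membered ring of C8, S1, O3, C2 and C6. Two bonds are new there: C8-C6 and O3-C2. C8-S1 drops to a single bond, C6-C2 is a double bond, and the formal charges are gone. No pair of bonded atoms comes apart. The one group changed between the members stands on C2: a 2-pyridyl group in the 2-pyridyl member, a methyl group in the methyl member. On each side it sits directly on C2, an atom whose bonds change: the alkyne carbon on the left-hand side, the ring carbon bonded to O3 on the right-hand side.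

The structures of reactants and products were optimised once, at B3LYP-D3(BJ)/def2-SVP, and their harmonic frequencies come from that level too; what is compared throughout is the reaction energy at B3LYP-D3(BJ)/def2-SVP in the gas phase; one definition serves both members: right-hand side less left-hand side, taken between the separate, relaxed molecules of the two sides; a difference of 1.0 kcal/mol or less is too close to call; above that, the lower reaction energy is the more negative or less positive one; in the free energies the temperature is 298.15 K and each molecule is an ideal gas at 1 atm; a product that is one molecule has less free motion than the two reactants had, and only the free energy counts that loss of entropy.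

For the reaction energy in electronic energy the calculation returns -63.7 kcal/mol for the 2-pyridyl member and -59.7 kcal/mol for the methyl member: the 2-pyridyl member is lower in reaction energy by 4.0 kcal/mol.

The 2-pyridyl member has a reaction energy of -46.2 kcal/mol in free energy, the methyl member one of -43.2 kcal/mol; the 2-pyridyl member's reaction energy is the lower of the two, by 3.0 kcal/mol.

Subtracting the 2-pyridyl member's reaction energy from the methyl member's gives the energy of a formal exchange: the methyl member's reaction forwards, the 2-pyridyl member's backwards.

The shifts from electronic energy to free energy are +17.5 kcal/mol (the 2-pyridyl member) and +16.5 kcal/mol (the methyl member); the difference reads +4.0 kcal/mol in electronic energy and +3.0 kcal/mol in free energy and so changes by 1.0 kcal/mol.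

From 461 reactions of this class 566 pairs were formed and counted: 0.6 kcal/mol is the median size of a difference's change, 17.2 kcal/mol that of a reaction energy's shift; in eight pairs out of ten the change is 1.0 kcal/mol or less; 435 pairs can be ranked in electronic energy, and in free energy the ranking is unchanged in 403, reversed in none and lost, as too close, in 32; this pair was itself counted.

For a pair of the class that was not counted, take the difference as it stands in electronic energy and use that value in free energy: eight pairs out of ten stay within 1.0 kcal/mol; the ranking is kept in 403 of 435 ranked pairs; the 0.6 kcal/mol of a difference compares with 17.2 kcal/mol for a reaction energy on its own: at least double; the accuracy of the harmonic treatment is not what these counts test.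

The rule, applied to this pair, misses by 1.0 kcal/mol, within the 1.0 kcal/mol allowed; the 2-pyridyl member stays the lower member, in electronic energy and in free energy.

How often such an estimate holds was counted on some computed cases of the class; for further cases it may hold less often.

Oxidised sulfur needs a larger basis than def2-SVP. On the same geometries the more reliable ωB97M-V/def2-TZVP gives electronic reaction energies of -51.9 kcal/mol for the 2-pyridyl member and -48.9 kcal/mol for the methyl member.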